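A: Take the starting structure, `CC(C)(C)OC(=O)[C@@:4]1(C)[CH2:5][C:8](=O)[O:3]1`. Its ring is a four-membered lactone.

B: Which groups sit on the reacting atoms?

A: C4 is quaternary: it carries a methyl group and a tert-butyl ester group, and inside the ring it is bonded to O3 and C5. C5 is a methylene. C8 is the ring carbonyl carbon, bonded to C5 and O3.

B: How can that ring come apart?

A: Each path breaks two opposite ring bonds. The first is the loss of a ketene, `CC(C)(C)OC(=O)[C@@:4]1(C)[CH2:5][C:8](=O)[O:3]1>>CC(C)(C)OC(=O)[C:4](C)=[O:3].O=[C:8]=[CH2:5]`.

B: Which bonds change there?

A: C5-C4 and O3-C8 break. C5-C8 rises to a double bond, which gives the ketene. C4-O3 rises to a double bond, which gives a ketone next to the ester group.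

B: And the other way?

A: That is the loss of carbon dioxide, `CC(C)(C)OC(=O)[C@@:4]1(C)[CH2:5][C:8](=O)[O:3]1>>CC(C)(C)OC(=O)[C:4](C)=[CH2:5].O=[C:8]=[O:3]`. Here C5-C8 and C4-O3 break. O3-C8 rises to a double bond, and C5-C4 rises to a double bond, which stands next to the ester group. The methyl group and the ester group stay on C4 in both organic products. In the transition state of each path, the carbonyl of the tert-butyl ester group is turned s-trans to the forming double bond beside it.

B: Before any calculation, what would one expect from these structures?

A: The forecaster reasoned that expelling carbon dioxide would release great stability. It expected the new C5-C4 double bond to be conjugated with the ester group, and that conjugation should lower the product and the transition state. It reasoned that the ketene path would give a less stabilized fragment and a ketone next to the ester with weak stabilization. The forecaster thought that the ester group would pull electron density from C4 during decarboxylation, and that this would raise that barrier and narrow the gap. It judged that the order would stay. The forecaster expected that loss of carbon dioxide would have the lower barrier, and it guessed a definite gap between the two.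

B: And the barriers?

A: The level is ωB97M-V/def2-TZVP//B3LYP-D3(BJ)/def2-SVP in the gas phase and the energies are given in electronic energy, unless something else is named; a barrier is counted from the reactant at its lowest located minimum. On the ordering of the two paths, the blind forecast that the loss of carbon dioxide path would have the lower barrier holds: the barrier in electronic energy above the reactant at its lowest located minimum at ωB97M-V/def2-TZVP//B3LYP-D3(BJ)/def2-SVP in the gas phase on the loss of a ketene path, 58.2 kcal/mol, is higher than that on the loss of carbon dioxide path, 41.0 kcal/mol. The blind forecast of 6.0 kcal/mol for the gap by which the loss of carbon dioxide path would lie below the other, both barriers taken in electronic energy above the reactant at its lowest located minimum at ωB97M-V/def2-TZVP//B3LYP-D3(BJ)/def2-SVP in the gas phase, came out 11.2 kcal/mol too small.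

B: Now the saddle points. How far has the ring come apart on the ketene path?

A: The optimised structure there has C5-C4 at 2.31 Å and O3-C8 at 1.74 Å at the transition state of the loss of a ketene path. To put bond changes on a scale: bond orders are Wiberg bond orders in the IAO basis, at B3LYP-D3(BJ)/def2-SVP. On that scale, on average the two breaking bonds stand at 61% of their change in bond order at the transition state of the loss of a ketene path. The same saddle point comes with a synchronicity of 0.90 at the transition state of the loss of a ketene path.

B: And on the carbon dioxide path?

A: Its saddle point has C5-C8 at 1.76 Å and C4-O3 at 2.18 Å at the transition state of the loss of carbon dioxide path, and on average the two breaking bonds stand at 59% of their change in bond order. Between the two breaking bonds, C4-O3 is further along than C5-C8 at the transition state of the loss of carbon dioxide path. This path comes with a synchronicity of 0.64 at the transition state of the loss of carbon dioxide path.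

B: Set the two barriers side by side. Where does that leave the paths?

A: The loss of carbon dioxide path is favoured over the loss of a ketene path, of the paths computed: the barrier in electronic energy above the reactant at its lowest located minimum at ωB97M-V/def2-TZVP//B3LYP-D3(BJ)/def2-SVP in the gas phase of the loss of a ketene path lies 17.2 kcal/mol above that of the loss of carbon dioxide path.

B: What sets the two saddle points apart? Start with how far the breaking has come.

A: The mean share of their change in bond order that the two breaking bonds have made at the transition state of the loss of carbon dioxide path, 59%, and that at the transition state of the loss of a ketene path, 61%, are about the same.

B: How evenly do the two bonds go on each path?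

A: The synchronicity at the transition state of the loss of carbon dioxide path, 0.64, is smaller than that at the transition state of the loss of a ketene path, 0.90.

B: Where does each saddle point stand on its path?

A: The transition state of the loss of carbon dioxide path is central, while the transition state of the loss of a ketene path is late.

B: What do the separated products come to on each side?

A: The reaction energy in electronic energy between the separate, relaxed molecules of the two sides at ωB97M-V/def2-TZVP//B3LYP-D3(BJ)/def2-SVP in the gas phase on the loss of a ketene path, 32.2 kcal/mol, is higher than that on the loss of carbon dioxide path, -9.5 kcal/mol.

B: And the barriers at the level of the geometries?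

A: The barrier in electronic energy above the reactant at its lowest located minimum at B3LYP-D3(BJ)/def2-SVP in the gas phase on the loss of a ketene path, 53.1 kcal/mol, is higher than that on the loss of carbon dioxide path, 34.4 kcal/mol.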